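The job in `O=C(c1ccc([C:8]#[N+:9][S-:7])cc1)C(F)(F)F.C[CH:4]=[CH2:3]>>C[C@H:4]1[C:8](c2ccc(C(=O)C(F)(F)F)cc2)=[N:9][S:7][CH2:3]1` is to make two new bonds, C8-C4 and S7-C3. To go with them, C8-N9 drops from a triple to a double bond and C4-C3 drops to a single bond. No bond in the drawing breaks outright.

Take the two partners one at a time. `O=C(c1ccc([C:8]#[N+:9][S-:7])cc1)C(F)(F)F` is a nitrile sulfide: a chain of three atoms, C8, N9 and S7, with C8 triple-bonded to N9 and S7 bonded to N9. As drawn, N9 carries the plus charge and S7 the minus charge. C8 is attached to a benzene ring, and a trifluoroacetyl group stands para to it on that ring. No bond in that group or in the ring changes, so for the bookkeeping of this step the aryl group simply rides along on C8. The other partner is propene, `[CH2:3]=[CH:4]C`: C3 is the methylene end of the double bond and C4 is the inner carbon, the one holding the methyl group.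

Now read the product, `C[C@@H:4]1[CH2:3][S:7][N:9]=[C:8]1c1ccc(C(=O)C(F)(F)F)cc1`. C8 is bonded to C4, the methyl-bearing carbon, and S7 is bonded to C3, the methylene end. Three atoms from one partner and two from the other make a five-membered ring, reading round C3, C4, C8, N9, S7 and back to C3. The link between nitrogen and sulfur stays a single bond. The formal charges are gone: the product is drawn with none on any atom. C4 now carries four different groups, namely hydrogen, methyl, C3 and C8, so it is a stereocentre, and the drawing shows one hand of it. How high is the barrier for this addition?

No structure was relaxed in a solvent: each number there rests on single points at the gas-phase geometries and is set against the gas phase; energies are electronic, at B3LYP-D3(BJ)/def2-SVP, the barrier counted from the complex of the two partners; 0.5 kcal/mol or less counts as about the same.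

For this addition the calculation finds a barrier of 12.7 kcal/mol in the gas phase.

Acetonitrile raises the barrier by 0.8 kcal/mol in the conductor-like model and raises it by 0.9 kcal/mol in SMD.

Toluene raises the barrier by 0.4 kcal/mol in the conductor-like model and raises it by 0.7 kcal/mol in SMD: the first counts as about the same as in the gas phase.

Acetonitrile and toluene leave the barrier about where the other does, 0.4 kcal/mol apart, both in the conductor-like model.

The charges are IAO charges.

The labelled atoms are C8, N9 and S7 of the nitrile sulfide and C4 and C3 of propene, and at them C8-C4 and S7-C3 form, C8-N9 drops to a double bond and C4-C3 drops to a single bond.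

The labelled atoms bear about as much charge, whatever its sign, at the transition state as at the reactant end of the path.

Of every 100 steps computed alike whose labelled atoms bear about as much charge, signs aside, at the transition state, acetonitrile in the conductor-like model lowers the barrier in 46, leaves it about the same in 36 and raises it in 18: this step is one of the 18 with the higher barrier; in SMD acetonitrile raises this step's barrier.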